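Bonds to make and break in `CC(=O)[N-:7][N+:9](C)=[CH2:2].CC(=O)[C:6]#[CH:3]>>CC(=O)[N:7]1[N:9](C)[CH2:2][CH:3]=[C:6]1C(C)=O`: C2-C3 and N7-C6 form, C2-N9 drops to a single bond, and C3-C6 goes from triple to double. As drawn, from left to right, this step is a 1,3-dipolar cycloaddition of an azomethine imine to an alkyne. Left side: the azomethine imine `CC(=O)[N-:7][N+:9](C)=[CH2:2]` has the atom chain C2, N9, N7. C2 is a methylene end, double-bonded to N9. N9 carries a methyl group and the formal positive charge. N7 carries the formal negative charge and an acetyl group. The alkyne `CC(=O)[C:6]#[CH:3]` is terminal: C3 bears the one hydrogen, and C6 bears a second acetyl group through its carbonyl carbon. As drawn, the methylene end bonds to the hydrogen-bearing alkyne carbon, and the acylated nitrogen to the acetyl-bearing one. Right side: the product `CC(=O)[N:7]1[N:9](C)[CH2:2][CH:3]=[C:6]1C(C)=O` carries formal charges nowhere. Its ring is five-membered, with the two nitrogens adjacent. N7 now has three heavy-atom neighbours: its acetyl carbon, N9 and C6. C3 is bonded to C2 and C6 and carries the ring's one alkene hydrogen. C6 now has three heavy-atom neighbours as well: N7, C3 and its acetyl carbon. Both levels are run on one set of geometries, from B3LYP-D3(BJ)/def2-SVP; the comparison is of electronic energies in the gas phase; each reaction energy is taken between the separate, relaxed molecules of the two sides. This step's reaction energy reads -67.4 kcal/mol at B3LYP-D3(BJ)/def2-SVP and -66.2 kcal/mol at ωB97M-V/def2-TZVP, a shift of +1.2 kcal/mol. In this class, with 137 steps counted, the shift has a median of +1.7 kcal/mol, eight of ten from +0.7 kcal/mol to +2.8 kcal/mol; this step, one of those counted, lies inside that span. As to a further step of the class, the reaction energy at ωB97M-V/def2-TZVP is estimated as the one at B3LYP-D3(BJ)/def2-SVP plus 1.7 kcal/mol, allowing 1.1 kcal/mol, as far as that span reaches from the median; the margin is on the shift between the two levels alone, not on how accurate either level is. This step by the rule: -67.4 kcal/mol plus 1.7 kcal/mol comes to -65.7 kcal/mol, where ωB97M-V/def2-TZVP gives -66.2 kcal/mol, a gap of 0.5 kcal/mol, inside the margin.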